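In `Clc1ccccc1CC[S@H+:8][SiH2-:9]>>Clc1ccccc1CC[S:8][SiH3:9]`, the bonds to be made and broken are Si9-H8 and S8-H8. As drawn, from left to right, this step is a shift of a hydrogen from sulfur to silicon in the Lewis adduct of a silylene with a single thiol molecule, the second half of the insertion into the S-H bond, computed in the gas phase. The reactant is neutral overall, with two opposite formal charges on neighbouring atoms: plus on sulfur and minus on silicon. S8 is three-coordinate, bearing H8, Si9 and the methylene end of a two-carbon chain, and the drawing gives this centre a defined configuration. Si9 bears S8 and two hydrogens. The other end of the chain is attached to a benzene ring, which carries a chlorine atom on the ring carbon next to the point of attachment. H8 moves between two atoms that are bonded to each other. The product is a neutral silyl thioether: the new Si9-H8 bond gives Si9 three hydrogens, S8 now bears Si9 and the chain alone, and neither atom carries a formal charge. Counted from the reactant at its lowest located minimum: electronic energies, gas phase, geometries from B3LYP-D3(BJ)/def2-SVP throughout. This step's barrier is 16.9 kcal/mol at B3LYP-D3(BJ)/def2-SVP and 17.6 kcal/mol at B3LYP-D3(BJ)/def2-TZVP: it moves by +0.7 kcal/mol. Computed alike, 141 steps of its class show a median move of +1.1 kcal/mol; the middle eight tenths reach from +0.3 kcal/mol to +1.5 kcal/mol: this step lies inside that span. For a next step computed alike expect the barrier at B3LYP-D3(BJ)/def2-TZVP within 0.8 kcal/mol of its barrier at B3LYP-D3(BJ)/def2-SVP plus the class's median: it held in eight of ten or more of these steps. Left as it stands, this step's 16.9 kcal/mol at B3LYP-D3(BJ)/def2-SVP lies 0.7 kcal/mol from its barrier at B3LYP-D3(BJ)/def2-TZVP; with the median added the sum reads 18.0 kcal/mol and misses by 0.4 kcal/mol: within the allowance. This step belongs to the 141 steps counted.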